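Start with the bonds, and read them off the drawn step: `CO/[C:9](=[N:1]\C)[N-:7][N+:3]#[C:5]c1ccc(F)cc1>>CO[c:9]1[n:1](C)[c:5](-c2ccc(F)cc2)[n:3][n:7]1`. You have to make one bond, C5-N1, and the drawing breaks none. The step drawn here, read from left to right, is a ring closure of an N-imidoyl nitrile imine to a 4H-1,2,4-triazole.

What else has to change, then? Look along the chain. C9-N1 drops to a single bond, N7-C9 rises to a double bond, and the triple bond drawn between C5 and N3 ends as a double bond in the ring.

Now look at the neighbours. C9 carries the methoxy group, N1 carries a methyl group, and C5 carries the fluorophenyl ring. N7 and N3 have no substituent; the drawing puts the formal negative charge on N7 and the formal positive charge on N3. The product, `COc1nnc(-c2ccc(F)cc2)n1C`, is a five-membered ring.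

That leaves you some open questions. How far apart are C5 and N1 at the saddle point? Where does that point lie between the two ends of the path? How high is the climb, and where does the step finish?

Take the distance. The optimised saddle point has C5-N1 at 2.46 Å at the transition state, and the ring has C5-N1 at 1.39 Å at the product end of the path.

Before we go on to bonding, a word on terms: bond orders are Wiberg bond orders in the IAO basis and charges are IAO charges, at B3LYP-D3(BJ)/def2-SVP. How far has the new bond come? C5-N1 has made 12% of its change in bond order at the transition state, with a C5-N1 bond order of 0.17. And the bonds along the chain? In the same structure you find an N7-C9 bond order of 1.14, a C9-N1 bond order of 1.64 and a C5-N3 bond order of 2.20.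

Does charge move at the two ends of the new bond? The carbon end shows 0.09 e on C5 at the reactant end of the path and 0.16 e on C5 at the transition state. The nitrogen end shows -0.42 e on N1 at the reactant end of the path and -0.39 e on N1 at the transition state.

So where on the path are you? The saddle point is early, and the path has a single stage.

Now for the energies. What follows is electronic energy with zero-point energy at ωB97M-V/def2-TZVP on geometries from B3LYP-D3(BJ)/def2-SVP in the gas phase, with each barrier counted from the minimum at the reactant end of the path, wherever nothing else is named. How high is the climb? The calculation gives a 4.3 kcal/mol barrier above the minimum at the reactant end of the path, in electronic energy with zero-point energy at ωB97M-V/def2-TZVP//B3LYP-D3(BJ)/def2-SVP in the gas phase. And where does the step finish? The ring closure ends with a reaction energy that comes to -56.2 kcal/mol between the minima at the two ends of the path, in electronic energy with zero-point energy at ωB97M-V/def2-TZVP//B3LYP-D3(BJ)/def2-SVP in the gas phase.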